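`COC(=O)C[N+:10]#[C-:11].Cl[c:3]1[n:5][n:6][c:8](Cl)[n:1][n:7]1`

Let us begin with what stands on the board. One partner is a ring of six atoms, two carbons and four nitrogens. The ring carbons are C3 and C8, each carries a chlorine, and every ring neighbour they have is a nitrogen: N5 and N7 on C3, N1 and N6 on C8. The other partner ends in C11, a carbon with a formal negative charge, joined by a triple bond to N10, a nitrogen with a formal positive charge. N10 carries a methylene, and that methylene carries the ester group.

We write the step out as drawn: `COC(=O)C[N+:10]#[C-:11].Cl[c:3]1[n:5][n:6][c:8](Cl)[n:1][n:7]1>>COC(=O)C[N:10]=[C:11]1[C@:3]2(Cl)[N:5]=[N:6][C@@:8]1(Cl)[N:1]=[N:7]2`. As drawn, from left to right, this step is a [4+1] cycloaddition of an isocyanide to a 1,2,4,5-tetrazine. Reading the right-hand side, we see that C11-C3 and C11-C8 are the two new bonds. Three bridges now join C3 and C8: C11 alone, the pair N5 and N6, and the pair N7 and N1. In the product, N7-N1 and N6-N5 are drawn as double bonds, C3-N7, C3-N5, N1-C8 and C8-N6 as single bonds, and C11-N10 as a double bond. Each chlorine is still on its carbon.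

So what do we ask? How high is the saddle point on the way to this product? How far does that number differ from one level to the next? And what does each level give for the reaction energy?

We work from one set of geometries: the saddle point and the minima on both sides are optimised at B3LYP-D3(BJ)/def2-SVP in the gas phase, and every other level is a single point on those geometries. Unless something else is named, an energy here is an electronic energy at B3LYP-D3(BJ)/def2-SVP in the gas phase and a barrier is counted from the separated molecules. For the climb to the saddle point, the calculation finds a barrier of 9.1 kcal/mol at B3LYP-D3(BJ)/def2-SVP in the gas phase, in electronic energy, above the separated molecules. We write the single points beneath it, one name at a time. The first line carries a barrier of 15.6 kcal/mol at B3LYP/6-31G(d)//B3LYP-D3(BJ)/def2-SVP in the gas phase, in electronic energy, above the separated molecules. The second line carries a barrier of 7.8 kcal/mol at B3LYP-D3(BJ)/6-31G(d)//B3LYP-D3(BJ)/def2-SVP in the gas phase, in electronic energy, above the separated molecules. Now the basis set is the new name on the board, and the entry is a barrier of 13.3 kcal/mol at B3LYP-D3(BJ)/def2-TZVP//B3LYP-D3(BJ)/def2-SVP in the gas phase, in electronic energy, above the separated molecules. Two levels remain. One of them brings a barrier of 14.2 kcal/mol at ωB97M-V/def2-TZVP//B3LYP-D3(BJ)/def2-SVP in the gas phase, in electronic energy, above the separated molecules. The other brings a barrier of 12.9 kcal/mol at ωB97X-D/6-311+G(d,p)//B3LYP-D3(BJ)/def2-SVP in the gas phase, in electronic energy, above the separated molecules.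

Now the reaction energies, in the same order of levels. We open this column with a reaction energy of -8.8 kcal/mol at B3LYP-D3(BJ)/def2-SVP in the gas phase, in electronic energy, between the separate, relaxed molecules of the two sides. Beneath it goes a reaction energy of -1.8 kcal/mol at B3LYP/6-31G(d)//B3LYP-D3(BJ)/def2-SVP in the gas phase, in electronic energy, between the separate, relaxed molecules of the two sides. The next entry is a reaction energy of -11.4 kcal/mol at B3LYP-D3(BJ)/6-31G(d)//B3LYP-D3(BJ)/def2-SVP in the gas phase, in electronic energy, between the separate, relaxed molecules of the two sides. Then we write a reaction energy of -3.4 kcal/mol at B3LYP-D3(BJ)/def2-TZVP//B3LYP-D3(BJ)/def2-SVP in the gas phase, in electronic energy, between the separate, relaxed molecules of the two sides. The fifth entry is a reaction energy of -8.6 kcal/mol at ωB97M-V/def2-TZVP//B3LYP-D3(BJ)/def2-SVP in the gas phase, in electronic energy, between the separate, relaxed molecules of the two sides. We close the column with a reaction energy of -9.9 kcal/mol at ωB97X-D/6-311+G(d,p)//B3LYP-D3(BJ)/def2-SVP in the gas phase, in electronic energy, between the separate, relaxed molecules of the two sides.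

We return to the barriers and set each one against the level of the geometries, line by line. On the first line, from B3LYP-D3(BJ)/def2-SVP to B3LYP/6-31G(d)//B3LYP-D3(BJ)/def2-SVP the barrier, counted from the separated molecules, rises by 6.5 kcal/mol; both barriers are in electronic energy in the gas phase. On the second line, from B3LYP-D3(BJ)/def2-SVP to B3LYP-D3(BJ)/6-31G(d)//B3LYP-D3(BJ)/def2-SVP the barrier, counted from the separated molecules, falls by 1.3 kcal/mol; both barriers are in electronic energy in the gas phase. On the third, from B3LYP-D3(BJ)/def2-SVP to B3LYP-D3(BJ)/def2-TZVP//B3LYP-D3(BJ)/def2-SVP the barrier, counted from the separated molecules, rises by 4.2 kcal/mol; both barriers are in electronic energy in the gas phase. On the fourth, from B3LYP-D3(BJ)/def2-SVP to ωB97M-V/def2-TZVP//B3LYP-D3(BJ)/def2-SVP the barrier, counted from the separated molecules, rises by 5.1 kcal/mol; both barriers are in electronic energy in the gas phase. And on the final line of the board, from B3LYP-D3(BJ)/def2-SVP to ωB97X-D/6-311+G(d,p)//B3LYP-D3(BJ)/def2-SVP the barrier, counted from the separated molecules, rises by 3.8 kcal/mol; both barriers are in electronic energy in the gas phase.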